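The question: which bonds change in the step `c1ccc2cc(ccc2c1)[C@@H](CC[N:6](Cc1ccccc1)C(C)(C)C)O.[CH3:8][Cl:3]>>CC(C)(C)[N@+:6](CC[C@@H](O)c1ccc2ccccc2c1)(Cc1ccccc1)[CH3:8].[Cl-:3]`, what does its transition state look like, and what does the step cost in energy?

In the substrate, N6 is bonded to three carbon groups: a tert-butyl group, a benzyl group and a chain of three carbons whose third carbon, counted from N6, bears a hydroxyl group and a naphthalene ring system. N6 carries no hydrogen. That third carbon is the one stereocentre drawn in the substrate. In the chloromethane, C8 carries three hydrogens and Cl3. In the product, N6 bears four different carbon groups and a positive formal charge, with C8 as its methyl group, and Cl3 stands alone as chloride.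

The change drawn is a halide displacement at carbon by a tertiary amine. N6-C8 forms and C8-Cl3 breaks. What remains open from the drawing alone is how these bonds look at the transition state and what the step costs.

The two sides of the step give the reference lengths: the calculation finds C8-Cl3 of length 1.79 Å at the reactant end and N6-C8 measuring 1.50 Å at the product end. How long are the forming and breaking bonds at the saddle point? The computed structure has N6-C8 of length 1.94 Å and C8-Cl3 at 2.36 Å at the saddle.

For the next question, Wiberg bond orders and charges are from GFN2-xTB. How far has each bond changed at that point? The structure carries N6-C8 with a bond order of 0.45 at the transition state and C8-Cl3 with a bond order of 0.46.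

Which partner gives up charge? The substrate has given up charge at the saddle point, and the chloromethane has taken up charge at the saddle point.

How large is the barrier? Gas-phase electronic energy is meant, measured from the separate molecules, unless said otherwise. The structures and energies were produced by OrbMol v2, a neural network potential. For this step, the calculation returns a 29.4 kcal/mol barrier. The barrier is that of a single initial conformer. The potential aims to copy ωB97M-V/def2-TZVPD.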